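`CC[C:5]1=[CH:2][C@:9]2(C)[N:8]=[N:4][C@H:1]1[N:6]=[N:7]2`

A hydrogen sits on C1, a methyl group on C9 and an ethyl group on C5, next to C1, in the reaction `CC[C:5]1=[CH:2][C@:9]2(C)[N:8]=[N:4][C@H:1]1[N:6]=[N:7]2>>CC[c:5]1[cH:1][n:4][n:8][c:9](C)[cH:2]1.[N:6]#[N:7]`. As drawn, from left to right, this step is a retro-Diels-Alder loss of dinitrogen from the bicyclic adduct of an azine and an alkyne. In the reactant `CC[C:5]1=[CH:2][C@:9]2(C)[N:8]=[N:4][C@H:1]1[N:6]=[N:7]2`, C1 and C9 are the two bridgeheads, joined by three two-atom bridges: C2-C5, N4-N8 and N6-N7, each drawn double. C2 bears a hydrogen, and each pair of bridges closes a six-membered ring. Two bonds break, C9-N7 and N6-C1, and the bridge of N6 and N7 departs as `[N:6]#[N:7]`, with N6-N7 now a triple bond. The new six-membered ring is that of `CC[c:5]1[cH:1][n:4][n:8][c:9](C)[cH:2]1`, with the nitrogens N4 and N8 adjacent and all its ring bonds drawn aromatic. C1-N4, C1-C5, C9-N8 and C9-C2, drawn single in the reactant, gain double-bond character, and N4-N8 and C2-C5 become aromatic ring bonds. As ring atoms, C1 now bears its hydrogen and C9 its methyl group, each free of the departed nitrogen bridge. On geometries from B3LYP-D3(BJ)/def2-SVP throughout: electronic energies in the gas phase, with barriers from the reactant at its lowest located minimum. +0.9 kcal/mol: by so much this step's barrier moves from B3LYP-D3(BJ)/def2-SVP, 1.5 kcal/mol, to ωB97M-V/def2-TZVP, 2.4 kcal/mol. The moves of 54 steps computed alike in its class have the median +0.9 kcal/mol; eight of ten of those steps lie between +0.7 kcal/mol and +1.1 kcal/mol: this step lies inside that span. For a next step computed alike expect the barrier at ωB97M-V/def2-TZVP within 0.2 kcal/mol of its barrier at B3LYP-D3(BJ)/def2-SVP plus the class's median: in the class itself that held for eight of ten or more of the steps. With nothing added this step's barriers at B3LYP-D3(BJ)/def2-SVP and at ωB97M-V/def2-TZVP lie 0.9 kcal/mol apart; counting the median in, the sum is 2.4 kcal/mol, the distance 0.0 kcal/mol: within the allowance. This step is itself among the 54 steps counted.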